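The bonds to be made and broken are labelled in `CC(C)[C@H:6](C(F)F)[C:1](=O)[CH:2]=[N+:4]=[N-:8]>>CC(C)[C@H:6](C(F)F)[CH:2]=[C:1]=O.[N:4]#[N:8]`. As drawn, from left to right, this step is a Wolff rearrangement. C6-C2 has to form, while C6-C1 and C2-N4 have to break. The reactant is a diazoketone. C1 is its carbonyl carbon, bonded to oxygen, to C2 and to C6. C2 bears one hydrogen and the diazo group, in which N4 carries the formal plus charge and N8 the formal minus charge. C6 is a stereocentre with one hydrogen, an isopropyl group and a difluoromethyl group, and it is the carbon that changes partner: it is bonded to C1 in the reactant and to C2 in the product. The break at C2-N4 releases N4 and N8 as a nitrogen molecule, held by a triple bond. The other product is a ketene: C1-C2 rises to a double bond, C1 now bears oxygen and C2 alone, and C2 bears its hydrogen and C6.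

On geometries from B3LYP-D3(BJ)/def2-SVP throughout: electronic energies in the gas phase, with barriers from the reactant at its lowest located minimum. 37.8 kcal/mol at M06-2X/def2-TZVP, 33.7 kcal/mol at ωB97M-V/def2-TZVP: this step's barrier moves by -4.1 kcal/mol between the two. The class's own record, 107 steps computed alike: a median move of -4.0 kcal/mol, eight of ten from -4.3 kcal/mol to -3.7 kcal/mol: this step lies inside that span. The barrier at ωB97M-V/def2-TZVP of a next step computed alike is estimated by its barrier at M06-2X/def2-TZVP with the class's median added, give or take 0.3 kcal/mol: in the class itself that held for eight of ten or more of the steps. This step's own two misses: 4.1 kcal/mol with nothing added, 0.1 kcal/mol with the median added (33.8 kcal/mol against 33.7 kcal/mol); the second is within the allowance. This step is one of the 107 steps counted.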